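Isopropyl member: `CC(C)[C:1]1=[C:8](C)[CH2:7]N(C)[CH2:6]1>>CC(C)[c:1]1[c:8](C)[cH:7]n(C)[cH:6]1.[H][H]`. Phenoxy member: `CN1[CH2:6][C:1](Oc2ccccc2)=[C:8](C)[CH2:7]1>>Cn1[cH:6][c:1](Oc2ccccc2)[c:8](C)[cH:7]1.[H][H]`. As drawn, from left to right, either reaction is a loss of dihydrogen from a five-membered ring (a 1,4-elimination across the ring).

Same in the isopropyl member and the phenoxy member: a five-membered ring of four carbons and one nitrogen. The nitrogen carries a methyl group and sits between two ring methylene carbons, C6 and C7. C1 and C8 are the other two ring atoms, joined by the ring's one double bond, and C8 carries a methyl group. Each reactant is a dihydropyrrole. The reacting atoms are the same in both: H6 comes off C6, H7 comes off C7, and H6-H7 forms as the new bond. So H6-C6 breaks and C7-H7 breaks. In the ring as drawn, C6-C1 rises to a double bond, C8-C7 rises to a double bond, and C1-C8 drops to a single bond. The one change sits on C1: an isopropyl group, bonded through its central carbon, in the isopropyl member; a phenoxy group, bonded through its oxygen, in the phenoxy member. C1 carries neither departing hydrogen; it is bonded directly to C6, which gives up H6, and it sits two bonds from C7. The products are dihydrogen and a pyrrole that keeps both methyl groups and the group on C1.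

Both levels use one set of geometries, optimised at B3LYP-D3(BJ)/def2-SVP; no lower barrier is named where the two lie within 1.0 kcal/mol; the kind of energy and the medium stay the same throughout: electronic energy, in the gas phase; a barrier means, for both members, the height above the reactant at its lowest located minimum. The isopropyl member comes to a barrier of 49.8 kcal/mol at M06-2X/def2-TZVP, the phenoxy member to one of 50.9 kcal/mol: the isopropyl member has the lower barrier, by 1.1 kcal/mol. The barriers at ωB97M-V/def2-TZVP are 48.9 kcal/mol for the isopropyl member and 50.2 kcal/mol for the phenoxy member; the isopropyl member's is the lower by 1.3 kcal/mol. Going from M06-2X/def2-TZVP to ωB97M-V/def2-TZVP, the barrier of the isopropyl member moves by -0.9 kcal/mol, that of the phenoxy member by -0.7 kcal/mol; the gap between the two, counted as the phenoxy member's barrier less the isopropyl member's, changes from +1.1 kcal/mol to +1.3 kcal/mol, by 0.2 kcal/mol. With 213 pairs of 178 reactions of this class counted, by size, the median move is 1.1 kcal/mol for a barrier and 0.1 kcal/mol for a gap, and eight gaps of ten move by 0.2 kcal/mol or less; where the gap is called at M06-2X/def2-TZVP, in 75 pairs, the order holds at ωB97M-V/def2-TZVP in 65, turns in none and is too close to call in 10; this pair is among those counted. When a further pair of the class is taken up, the gap at ωB97M-V/def2-TZVP is estimated as the gap at M06-2X/def2-TZVP, plus or minus 0.2 kcal/mol in eight cases of ten; against a gap's 0.1 kcal/mol, a barrier's own median move is 1.1 kcal/mol: twice as much or more; these numbers leave aside how near either level comes to the truth. The gap of this pair moves by 0.2 kcal/mol, which lies within the 0.2 kcal/mol that covers eight cases of ten; the order of the two holds, with the isopropyl member the lower at M06-2X/def2-TZVP as at ωB97M-V/def2-TZVP.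

How often such an estimate holds was counted on some computed cases of the class; for further cases it may hold less often.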